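Which bonds have to change? In `C=[C:6]1[O:1][C:3](C)=[C:9]1N` C6, O1, C3 and C9 make up a ring of four atoms. C6-O1 breaks, and with that the ring opens. C6-C9 rises to a double bond, C3-C9 drops to a single bond, and C3-O1 rises to a double bond. What remains is the open chain `C=[C:6]=[C:9](N)[C:3](C)=[O:1]`, in which C6 carries two double bonds, C9 keeps the amino group and C3 keeps its methyl group beside the new carbonyl oxygen O1. At the saddle point the reacting atoms form a ring of four atoms.

So much can be read from the drawings. What they leave open is the height of the climb, and a height means nothing until its conventions are fixed. For what follows, the level is B3LYP-D3(BJ)/def2-SVP in the gas phase and the energies are given in electronic energy, unless something else is named; a barrier is counted from the minimum at the reactant end of the path.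

How high is the barrier at the level that found the geometries? The opening of the ring has a barrier in electronic energy above the minimum at the reactant end of the path at B3LYP-D3(BJ)/def2-SVP in the gas phase that comes to 23.8 kcal/mol. And where does the path end? Across the step the calculation finds a -14.6 kcal/mol reaction energy in electronic energy between the minima at the two ends of the path at B3LYP-D3(BJ)/def2-SVP in the gas phase.

A sceptic now asks how much of this belongs to the molecule and how much to the level. The saddle point and the minima on both sides stay as optimised, and each further level is a single point on them.

What does the next level make of the same climb? It comes out as a barrier in electronic energy above the minimum at the reactant end of the path at M06-2X/def2-TZVP//B3LYP-D3(BJ)/def2-SVP in the gas phase that comes to 29.7 kcal/mol. Against the starting value, in electronic energy in the gas phase, the change from B3LYP-D3(BJ)/def2-SVP to M06-2X/def2-TZVP//B3LYP-D3(BJ)/def2-SVP raises the barrier, counted from the minimum at the reactant end of the path, by 5.8 kcal/mol. The ends of the path are then separated by a -11.3 kcal/mol reaction energy in electronic energy between the minima at the two ends of the path at M06-2X/def2-TZVP//B3LYP-D3(BJ)/def2-SVP in the gas phase.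

And the third level? Here the ring opening shows a barrier in electronic energy above the minimum at the reactant end of the path at ωB97M-V/def2-TZVP//B3LYP-D3(BJ)/def2-SVP in the gas phase that comes to 27.3 kcal/mol. The step as a whole has a -11.2 kcal/mol reaction energy in electronic energy between the minima at the two ends of the path at ωB97M-V/def2-TZVP//B3LYP-D3(BJ)/def2-SVP in the gas phase. How large is this shift? In electronic energy in the gas phase, the change from B3LYP-D3(BJ)/def2-SVP to ωB97M-V/def2-TZVP//B3LYP-D3(BJ)/def2-SVP raises the barrier, counted from the minimum at the reactant end of the path, by 3.4 kcal/mol.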